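How high is the barrier when this substrate takes up allyl bromide, and how close did a forecast from the structures alone come?

Let us begin with what the forecaster could see: the structures, and which bonds change. It could see no number of the calculation, neither an energy nor a length. The drawing in front of it was this: `n12c(N3CCC[C@@H]3COc3c4c(ccc3)cccc4)cc[n:1]c2ncc1.[CH2:3]([Br:8])C=C>>c1cccc2c1c(OC[C@H]1CCCN1c1n3ccnc3[n+:1](cc1)[CH2:3]C=C)ccc2.[Br-:8]`.

What happens here is a displacement of halide from an alkyl halide by the ring nitrogen of a pyridine-type heteroarene.

On the left stand two neutral molecules. The substrate holds a six-membered ring fused to a five-membered ring. On the right stand a cation, with the allyl group on N1, and a bromide anion. N1-C3 forms and C3-Br8 breaks.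

The forecaster reasoned that N1 would attack C3 from the backside and expel bromide. It reasoned that turning two neutral molecules into two ions should be costly. Only the attraction between the developing ions would stabilise them. The forecaster expected the pyrrolidine nitrogen opposite N1 to donate strongly. It reasoned that the bridgehead nitrogen would add to this and make N1 an unusually good nucleophile. The forecaster thought that the vinyl group next to C3 would stabilise the carbon under attack. Mild repulsion around N1 should work against this. Bringing two separate molecules together should also cost free energy. The forecaster judged that the balance of these items would give one definite barrier. It reasoned that the carbon-bromine bond should be clearly stretched at the saddle point. The forecaster reasoned that a strong nucleophile would bring the transition state slightly earlier, so N1-C3 should remain short of a finished bond.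

The source of the energies and geometries is a neural network potential named OrbMol v2. Energies are gas-phase free energy (low modes after Grimme, at 298 K and 1 atm), counted from the separate molecules, unless noted.

So, how high is it? Computed, this step has a barrier of 39.1 kcal/mol. The blind forecast of 24.0 kcal/mol for the barrier came out 15.1 kcal/mol too low. The path was traced from a single starting conformer.

Now the bonding itself. Bond orders (Wiberg) and charges stem from GFN2-xTB. The optimised structure has N1-C3 with a bond order of 0.40 at the saddle point and C3-Br8 with a bond order of 0.39. As for the two partners, the substrate has given up charge at the transition state, and the allyl bromide has taken up charge at the saddle point.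

What about the lengths? The allyl bromide shows C3-Br8 measuring 1.96 Å at the start of the path, and the computed structure has C3-Br8 measuring 2.62 Å at the saddle. The forecast of 2.48 Å for C3-Br8 was 0.14 Å too short.

On the forming side, the product has N1-C3 of length 1.49 Å at the path's product end, set beside N1-C3 at 1.90 Å in the transition structure. The forecast of 2.02 Å for N1-C3 was 0.12 Å too long. The potential approximates ωB97M-V with def2-TZVPD.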